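Look at the reaction as drawn, `CC(NC([C@@H](N(C([CH:6]=[CH2:2])=O)c1ccc(cc1)C(C)(C)C)c1cccnc1)=O)(C)C.C[CH:1]C>>c1cncc(c1)[C@@H](C(NC(C)(C)C)=O)N(C(=O)[CH:6][CH2:2][CH:1](C)C)c1ccc(cc1)C(C)(C)C`, and start with what sits on the reacting atoms. C1 is the radical centre and carries two methyl groups and one hydrogen. C2 is the methylene end of the alkene and carries two hydrogens. C6 carries one hydrogen and the amide carbonyl. The amide nitrogen bears a tert-butylphenyl group and a carbon with a pyridine ring and a second amide group. What has to change? The C2-C1 bond forms, and C2-C6 turns into a single bond. The step is an addition of a carbon radical to the unsubstituted end of an alkene that bears a carbonyl group.

What do the structures suggest, then? The forecaster reasoned that the isopropyl radical would be nucleophilic and well matched to an electron-poor alkene. It expected a clearly exothermic step and therefore an early transition state with a long forming bond. The forecaster also expected a low electronic barrier. It reasoned that the partners would have to give up part of their contact, and that tightening them into an ordered transition state should add a free-energy penalty.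

So how long are the two bonds at the transition state? The computed structure shows C2-C1 of length 2.36 Å in the transition structure and a C2-C6 distance of 1.35 Å at the saddle. The guess of 2.30 Å for C2-C1 is 0.06 Å shorter than the calculated value. Now compare the alkene bond on the two sides of the step: the computation yields a C2-C6 separation of 1.33 Å at the reactant end of the path and a C2-C6 distance of 1.48 Å in the path's last minimum. The new bond in the product comes out with a C2-C1 distance of 1.55 Å at the path's product end.

Now for the energies. Both energies and geometries come from OrbMol v2, a neural network potential. Here, the measure is gas-phase free energy (low modes after Grimme, 1 atm and 298 K), from the partners' complex. How high is the climb? The calculation shows a 4.9 kcal/mol barrier. And where does the step finish? It comes out with a reaction energy of -23.4 kcal/mol from one end of the path to the other. The blind guess of 8.0 kcal/mol for the barrier lies 3.1 kcal/mol over the calculated value. Only one starting conformer and arrangement of the partners was followed. The potential approximates ωB97M-V with def2-TZVPD.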